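`CC(=O)[N-:4]/[N+:1](C)=[N:9]/C.Cl[C:5]#[CH:3]`

Study notes on one saddle point, reading the drawing first. In the dipole, N4 carries the negative charge and an acetyl group, N1 carries the positive charge and a methyl group, and N9 carries a methyl group. On the alkyne, C5 bears the chlorine and C3 bears the hydrogen. The whole step, as drawn: `CC(=O)[N-:4]/[N+:1](C)=[N:9]/C.Cl[C:5]#[CH:3]>>CC(=O)[N:4]1[N:1](C)[N:9](C)[CH:3]=[C:5]1Cl`. As drawn, from left to right, this step is a 1,3-dipolar cycloaddition of an azimine to an alkyne.

Which bonds must change? N9-C3 and N4-C5 are the new bonds. N9-N1 drops to a single bond. C3-C5 is drawn triple in the reactant and double in the product. The product has a five-membered ring holding three nitrogens in a row.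

How high should the barrier be? The forecaster reasoned that the acetyl group would pull density off N4 and leave the dipole less nucleophilic. That should raise the barrier somewhat. The forecaster thought that the inductive pull of chlorine would activate the alkyne and help the approach. For the overall energy change, the forecaster reasoned that the pi bonds given up would be weak next to the two sigma bonds gained. The reaction energy should therefore be negative. The forecaster expected the lost delocalization of charge in the dipole to work against this.

Now for the energies: what follows is electronic energy at ωB97M-V/def2-TZVP on geometries from B3LYP-D3(BJ)/def2-SVP in the gas phase wherever nothing else is named, with each barrier counted from the separated molecules. The calculation has a 12.6 kcal/mol barrier in electronic energy above the separated molecules at ωB97M-V/def2-TZVP//B3LYP-D3(BJ)/def2-SVP in the gas phase. The blind forecast of 15.0 kcal/mol for the barrier in electronic energy above the separated molecules at ωB97M-V/def2-TZVP//B3LYP-D3(BJ)/def2-SVP in the gas phase was 2.4 kcal/mol too high.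

Next, one kind of energy at a time. Zero-point energy brings a 13.5 kcal/mol barrier in electronic energy with zero-point energy above the separated molecules at ωB97M-V/def2-TZVP//B3LYP-D3(BJ)/def2-SVP in the gas phase. Enthalpy brings a 12.8 kcal/mol barrier in enthalpy above the separated molecules at ωB97M-V/def2-TZVP//B3LYP-D3(BJ)/def2-SVP in the gas phase.

The free energy of activation is the free energy of the saddle point minus that of the starting molecules, which is enthalpy with the temperature-weighted entropy term taken off. The plain harmonic figure is a 25.4 kcal/mol barrier in free energy (harmonic, 1 atm) above the separated molecules at ωB97M-V/def2-TZVP//B3LYP-D3(BJ)/def2-SVP in the gas phase. Treating the low modes separately yields a 25.2 kcal/mol barrier in free energy (low modes after Grimme, 1 atm) above the separated molecules at ωB97M-V/def2-TZVP//B3LYP-D3(BJ)/def2-SVP in the gas phase. Switching the standard state gives a 23.5 kcal/mol barrier in free energy (harmonic, 1 M) above the separated molecules at ωB97M-V/def2-TZVP//B3LYP-D3(BJ)/def2-SVP in the gas phase, and with both switches the number is a 23.3 kcal/mol barrier in free energy (low modes after Grimme, 1 M) above the separated molecules at ωB97M-V/def2-TZVP//B3LYP-D3(BJ)/def2-SVP in the gas phase.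

Where does the step lead? The path ends with a reaction energy in electronic energy between the minima at the two ends of the path at ωB97M-V/def2-TZVP//B3LYP-D3(BJ)/def2-SVP in the gas phase that comes to -56.6 kcal/mol. The same path also shows a reaction energy in electronic energy between the minima at the two ends of the path at B3LYP-D3(BJ)/def2-SVP in the gas phase that comes to -55.4 kcal/mol. The two sides show a reaction energy in electronic energy between the separate, relaxed molecules of the two sides at ωB97M-V/def2-TZVP//B3LYP-D3(BJ)/def2-SVP in the gas phase that comes to -66.6 kcal/mol. The blind forecast of -50.0 kcal/mol for the reaction energy in electronic energy between the separate, relaxed molecules of the two sides at ωB97M-V/def2-TZVP//B3LYP-D3(BJ)/def2-SVP in the gas phase was 16.6 kcal/mol too high.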